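`CN(C)C(=O)[CH:8]=[N+:1]=[N-:4].FC(F)C[C:6]#[CH:2]`

Let us begin with the ring of five atoms in which the bonds change: C8, N1, N4, C6 and C2. Three of them come from one molecule and two from the other, and we write the whole step on the board as `CN(C)C(=O)[CH:8]=[N+:1]=[N-:4].FC(F)C[C:6]#[CH:2]>>CN(C)C(=O)[C@@H:8]1[N:1]=[N:4][C:6](CC(F)F)=[CH:2]1`. As drawn, from left to right, this step is a 1,3-dipolar cycloaddition of a diazo compound to an alkyne.

We read the left-hand side slowly. In `CN(C)C(=O)[CH:8]=[N+:1]=[N-:4]` the three atoms C8, N1 and N4 stand in a row, joined by two double bonds as drawn. N1 carries the formal positive charge and N4 the formal negative charge. C8 bears one hydrogen and the carbonyl carbon of the dimethylamide group. In `[CH:2]#[C:6]CC(F)F` the two atoms C6 and C2 are joined by a triple bond. C2 is the terminal carbon and bears one hydrogen. C6 bears a methylene group, and that methylene is attached to a carbon with two fluorine atoms.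

Now the right-hand side, `CN(C)C(=O)[C@H:8]1[CH:2]=[C:6](CC(F)F)[N:4]=[N:1]1`. We walk around the ring: C8 is bonded to N1, N1 to N4, N4 to C6, C6 to C2, and C2 back to C8. Two bonds form, C8-C2 and N4-C6, and these close the ring. C8-N1 is drawn double on the left and single on the right, and C2-C6 is drawn triple on the left and double on the right. The formal charges on N1 and N4 are gone as drawn, and C8 is now a stereocentre carrying the dimethylamide group, one hydrogen, N1 and C2.

Before we ask anything of the calculation, we fix our terms: unless something else is named, an energy here is an electronic energy at B3LYP-D3(BJ)/def2-SVP in the gas phase, and a barrier is counted from the complex of the two partners. The charges are IAO charges and the bond orders are of Wiberg's kind, in the IAO basis.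

Where on the path does the transition state lie? The transition state is reached at 31% of the stretch of the path in which the bonds change. How high does it stand? For the climb to it we have a barrier of 19.7 kcal/mol above the complex of the two partners, in electronic energy at B3LYP-D3(BJ)/def2-SVP in the gas phase. Beside that we place a barrier of 21.4 kcal/mol above the complex of the two partners, in electronic energy at ωB97M-V/def2-TZVP//B3LYP-D3(BJ)/def2-SVP in the gas phase. How far have the two forming bonds come at the transition state? The two forming bonds have made 27% of their change in bond order at the transition state, on average: by that measure (under 40% early, over 60% late) it is early; where it lies on the way, in per cent of the stretch, is another measure. The path runs in one stage.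

What do the lengths at C8-C2 and N4-C6 come to along the path, and what is the energy there? The point at 52% of the stretch of the path in which the bonds change has an electronic energy at B3LYP-D3(BJ)/def2-SVP in the gas phase of 11.6 kcal/mol above the complex of the two partners, with 1.94 Å for C8-C2 (bond order 0.66), 2.14 Å for N4-C6 (0.52). We keep our eyes on C8-C2 and N4-C6 as we go on along the path: the point at 96% of that stretch has an energy of -31.1 kcal/mol, with 1.54 Å for C8-C2 (bond order 1.00), 1.60 Å for N4-C6 (0.96).

At 96% of that stretch the path is not yet at its end: the energy there lies 13.7 kcal/mol above the minimum at the product end of the path. The calculation gives a reaction energy of -44.8 kcal/mol between the minima at the two ends of the path, in electronic energy at B3LYP-D3(BJ)/def2-SVP in the gas phase.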